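`O=[C:5]=[CH:4]Cl.C1C[CH:1]=[CH:6]O1`

Which groups sit at the reacting atoms when chloroketene meets dihydrofuran, and which bonds change between them? On the ketene, C4 carries chlorine and a hydrogen, and C5 carries the carbonyl oxygen; on the dihydrofuran, C6 carries the ring oxygen and a hydrogen, and C1 carries a ring methylene and a hydrogen: `O=[C:5]=[CH:4]Cl.C1C[CH:1]=[CH:6]O1>>O=[C:5]1[C@H:4](Cl)[C@H:1]2CCO[C@@H:6]12`. As drawn, from left to right, this step is a [2+2] cycloaddition of a ketene with an alkene to a cyclobutanone. Two bonds form: C4-C1 joins the chlorine-bearing carbon to the carbon with the methylene, and C5-C6 joins the carbonyl carbon to the carbon with the oxygen. C4-C5 drops to a single bond, and C6-C1 drops to a single bond. The four-membered ring of the product shares one edge with the five-membered ring of the ether, and the drawing fixes the configuration at C4, C1 and C6. Every structure stays as optimised in the gas phase; a solvent model changes the energy alone; one level serves throughout, B3LYP-D3(BJ)/def2-SVP, and the energies are electronic; a barrier is counted from the separated molecules. For this step the calculation gives a barrier of 16.4 kcal/mol in the gas phase and of 11.4 kcal/mol in a conductor-like polarizable continuum model of acetonitrile, a shift of -5.0 kcal/mol with the change of medium. With 72 steps of this class counted, the median of the shifts is -3.5 kcal/mol, and -5.8 kcal/mol to -1.8 kcal/mol is the span of eight in ten; this step, itself counted, lies within that span. Turning to a further step of this class, to get the barrier in the conductor-like model of acetonitrile, take 3.5 kcal/mol off the one in the gas phase; the margin on that is 2.3 kcal/mol, the farthest that the span runs from its median; such a margin leaves the continuum model's own error aside; the margin of this class is larger than half of its median shift (2.3 kcal/mol against 3.5 kcal/mol): in eight of ten counted steps the barrier shifts the same way, by -5.8 kcal/mol at one end and -1.8 kcal/mol at the other. With this step's own numbers the rule reads 16.4 kcal/mol less 3.5 kcal/mol, or 12.9 kcal/mol; the calculation in the conductor-like model of acetonitrile gives 11.4 kcal/mol, and that leaves 1.5 kcal/mol, inside the margin; had nothing been taken off, 5.0 kcal/mol would lie between the two.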